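A: In `FC(F)[C:7]1=[CH:6][CH2:5][N:3]=[N:1][CH2:2]1>>FC(F)[C:7]([CH:6]=[CH2:5])=[CH2:2].[N:3]#[N:1]`, C5-N3 and C2-N1 have to break.

B: And what has to be made? Is any pair of atoms joined that starts apart?

A: None. The making happens in bonds that already exist, and four of them change. C5-C6 rises to a double bond. C7-C2 rises to a double bond. N1-N3 rises to a triple bond. C6-C7 drops to a single bond.

B: Walk me round the reactant, then, atom by atom.

A: In `FC(F)[C:7]1=[CH:6][CH2:5][N:3]=[N:1][CH2:2]1` the six ring atoms run C7, C6, C5, N3, N1, C2, and C2 is bonded back to C7. C7 carries the difluoromethyl group and a double bond to C6, and C6 has one hydrogen. C5 and C2 are methylene carbons. N3 is double-bonded to N1.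

B: So the two nitrogens stand next to each other in the ring, each held by one single bond to a methylene carbon?

A: Yes. The two bonds that break are those two single bonds, one on each side of the nitrogen pair.

B: Where do the ring carbons go?

A: The four carbons C2, C7, C6 and C5 stay connected in that order and make the open chain of the diene `[CH2:5]=[CH:6][C:7](=[CH2:2])C(F)F`. C2 and C5 are its two methylene ends.

B: And the difluoromethyl group?

A: It stays on C7, an inner carbon of the chain, and its own bonds stay as drawn.

B: The nitrogens?

A: N3 and N1 leave as `N#N`. One molecule gives two, and no ring remains.

B: How high is the barrier to all this?

A: No structure was relaxed in a solvent: each number there rests on single points at the gas-phase geometries and is set against the gas phase; energies are electronic, at B3LYP-D3(BJ)/def2-SVP, the barrier counted from the minimum at the reactant end of the path; 0.5 kcal/mol or less counts as about the same. For the loss of dinitrogen from the ring the calculation gives a barrier of 10.0 kcal/mol in the gas phase.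

B: In acetonitrile the conductor-like model raises the barrier by 2.0 kcal/mol and SMD raises it by 2.9 kcal/mol.

A: In toluene the conductor-like model raises the barrier by 1.1 kcal/mol and SMD raises it by 1.7 kcal/mol.

B: In the conductor-like model the barrier comes out 0.9 kcal/mol higher in acetonitrile than in toluene.

A: Charges are IAO charges. The labelled atoms are the six ring atoms as drawn, C7, C6, C5, N3, N1 and C2, where C5-N3 and C2-N1 break, C5-C6 rises to a double bond, C7-C2 rises to a double bond, N1-N3 rises to a triple bond and C6-C7 drops to a single bond. At the transition state the labelled atoms bear about as much charge, signs aside, as at the reactant end of the path. In every 100 steps computed alike whose labelled atoms bear about as much charge, signs aside, at the transition state, acetonitrile in the conductor-like model lowers the barrier in 51, raises it in 16 and leaves it about the same in 33: this step belongs to the 16 with the higher barrier; in SMD acetonitrile raises this step's barrier.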